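The reaction as drawn is `O=[C:9]=[C:2](Cl)Cl.C1[CH:8]=[CH:7]1>>O=[C:9]1[C:2](Cl)(Cl)[C@@H:7]2C[C@H:8]12`. Among the carbon atoms of the dichloroketene and the two alkene carbons of the three-membered ring, whose charge becomes more negative by the widest margin on the way to the transition state?

The first partner, `O=[C:9]=[C:2](Cl)Cl`, is a ketene whose terminal carbon bears two chlorine atoms; the second, `C1[CH:8]=[CH:7]1`, is cyclopropene. The product `O=[C:9]1[C:2](Cl)(Cl)[C@@H:7]2C[C@H:8]12` holds a four-membered ketone ring fused to the three-membered ring. Two bonds form: C2-C7 and C9-C8. In the calculation, at the reactant end of the path the two partners lie side by side in one complex.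

Atom by atom, the IAO charge, at B3LYP-D3(BJ)/def2-SVP, in e at the reactant end of the path, then at the transition state, then at the product end: C2 -0.24, -0.20, -0.02; C9 0.41, 0.31, 0.38; C8 -0.14, -0.13, -0.18; C7 -0.15, -0.03, -0.11. C9 is the central carbon of the ketene, doubly bonded to oxygen on one side and to the dichlorinated carbon on the other, and among the labelled atoms C9 has become more negative by 0.10 e on the way to the transition state, more than any other. C7 is the alkene carbon of cyclopropene that becomes joined to the carbon bearing the two chlorine atoms, and the largest shift toward positive charge among the labelled atoms on the way to the transition state is C7's: 0.12 e.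

Once more in the order reactant end of the path, transition state, product end, the bonds that change have these Wiberg orders (IAO basis, at B3LYP-D3(BJ)/def2-SVP): C2-C7 0.00, 0.12, 0.99; C9-C8 0.00, 0.44, 0.99; C2-C9 1.63, 1.44, 0.88; C8-C7 1.95, 1.45, 0.89. The bond C9-C8 joins the carbonyl carbon to one alkene carbon of the small ring, while C2-C7 joins the dichlorinated carbon to the other; the computed orders show that at the transition state C9-C8, which forms, has gone through 44% of its change in bond order, the most among the bonds that form or break, and C2-C7, which forms, through 12%, the least. The synchronicity at the transition state is 0.43: it is counted only over the bonds that form or break (C2-C7 and C9-C8), not over those that only change their order, and 1 would mean that all of them have gone through the same share of their change in bond order. Added up over the changing bonds that end at one atom, the Wiberg orders at the reactant end of the path, at the transition state and at the product end come to: C9 (C9-C8 and C2-C9): 1.63, 1.88, 1.87, at the transition state neither lowest nor highest by as much as 0.10; C7 (C2-C7 and C8-C7): 1.95, 1.57, 1.88, lowest at the transition state.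

For the passage from the ketene and cyclopropene to the fused cyclobutanone, the calculation gives a barrier of 19.0 kcal/mol in electronic energy above the separated molecules at ωB97M-V/def2-TZVP//B3LYP-D3(BJ)/def2-SVP in the gas phase.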